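Start with what is on the drawing: `O=[N+]([O-])c1cccc([C@:7]23[CH:6]=[CH:8][C@H:10]([CH:9]=[CH:5]2)[CH2:2][CH2:4]3)c1>>O=[N+]([O-])c1cccc(-[c:7]2[cH:6][cH:8][cH:10][cH:9][cH:5]2)c1.[CH2:2]=[CH2:4]`. On the left, the bridgehead carbon C7 carries a benzene ring with a nitro group meta to the point of attachment, and the other bridgehead, C10, carries one hydrogen. The step drawn here, read from left to right, is a retro-Diels-Alder loss of an alkene from a bicyclooctadiene to an arene.

The starting material has a bicyclic core of eight carbons with that one aryl group on it. Three two-carbon bridges join C7 and C10. Two of them are alkene bridges: C6-C8 and C5-C9, with C6 and C5 bonded to C7, and C8 and C9 bonded to C10. Each of those four alkene carbons carries one hydrogen. The third bridge is saturated and is made of two methylene groups, C4 on C7 and C2 on C10. C7 therefore has four carbon neighbours and no hydrogen: the aryl carbon, C6, C5 and C4. The aryl ring and its nitro group are the same on both sides of the arrow.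

Two bonds break, C7-C4 and C10-C2, and each joins a bridgehead to a methylene carbon of the saturated bridge. No new bond links two atoms that were apart on the left. C2-C4, a single bond in the starting material, rises to a double bond. C7-C6, C7-C5, C8-C10 and C10-C9, all single as drawn on the left, gain double-bond character, while C6-C8 and C9-C5 give up double-bond character. What is new on the right is a benzene ring made of C7, C6, C8, C10, C9 and C5, with the nitrophenyl group on C7 and a hydrogen on each of the other five, and a free molecule of ethylene, `C=C`.

Counted from the reactant at its lowest located minimum; in this class one molecule passes through the saddle point; all at B3LYP-D3(BJ)/def2-SVP in the gas phase, the geometries and harmonic frequencies too. Vibrations keep half a quantum each even at absolute zero: the zero-point energy; its change on the way to the saddle point goes into the barrier. 26.7 kcal/mol in electronic energy, 24.2 kcal/mol with zero-point energy: a correction of -2.5 kcal/mol. Four in five of 113 counted reactions of the class show a correction from -3.0 kcal/mol to -2.5 kcal/mol, median -2.7 kcal/mol. What to try on a further reaction of the class: take off 2.7 kcal/mol, allow a margin of 0.3 kcal/mol; at least four cases in five stayed inside that. Here: 26.7 kcal/mol less 2.7 kcal/mol leaves 24.0 kcal/mol, against 24.2 kcal/mol computed: 0.2 kcal/mol apart, inside the margin.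

How often such an estimate holds was counted on some computed cases of the class; for further cases it may hold less often.

On the same geometries the more reliable ωB97M-V/def2-TZVP gives this step an electronic barrier of 34.1 kcal/mol.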